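The bonds to be broken in `N#Cc1ccc([C:8]2=[CH:9][CH2:2][O:5][S@:6](=O)[CH2:7]2)cc1>>N#Cc1ccc([C:8]([CH:9]=[CH2:2])=[CH2:7])cc1.O=[S:6]=[O:5]` are C7-S6 and C2-O5. The step drawn here, read from left to right, is a retro-hetero-Diels-Alder loss of sulfur dioxide from a sultine to a diene. The left side is one molecule, a six-membered ring made of C8, C9, C2, O5, S6 and C7, with a carbon-carbon double bond at C8-C9. C7 is a methylene carbon between S6 and C8, and C2 is a methylene carbon between O5 and C9. S6 is drawn as a stereocentre and bears, beside O5, an oxygen outside the ring, joined by a double bond. C8 bears a benzene ring with a cyano group at the para position. The right side is two molecules. One is the diene `[CH2:2]=[CH:9][C:8](=[CH2:7])c1ccc(C#N)cc1`, an open chain of four carbons running C7, C8, C9, C2. The other is sulfur dioxide, `O=[S:6]=[O:5]`, which holds S6, O5 and the oxygen from outside the ring. C7-C8 rises to a double bond at one end of the chain, and C9-C2 rises to a double bond at the other end. C8-C9 drops to a single bond between them. O5-S6 rises to a double bond. The two breaks fall on bonds to the sulfur-oxygen unit, one at S6 and one at O5, and they cut the ring at two places. S6 is a stereocentre only on the left: sulfur dioxide has two like oxygens on its sulfur. The two reaction energies told here are taken between the separate, relaxed molecules of the two sides, as the product side's energy less the reactant side's; the class is one in which one molecule becomes two; geometries, harmonic frequencies and energies are all computed at B3LYP-D3(BJ)/def2-SVP in the gas phase; 298.15 K, every species an ideal gas at 1 atm. This step's reaction energy: 16.1 kcal/mol in electronic energy, 0.1 kcal/mol in free energy; the correction is -16.0 kcal/mol. -13.5 kcal/mol is the entropy term by itself: splitting one molecule into two trades vibration for translation and rotation; the remaining -2.5 kcal/mol of the correction comes from zero-point energy and thermal enthalpy. Over all 8,144 computed steps in which one molecule becomes two, whatever their class, none larger than 24 non-hydrogen atoms, the median correction is -15.1 kcal/mol, four in five from -17.1 kcal/mol to -13.3 kcal/mol; so a step of no known class is estimated by its electronic reaction energy less 15.1 kcal/mol, with 2.0 kcal/mol as the margin. That margin comes from the steps counted, most of which lose a small molecule, and does not hold for every class: many steps that split a molecule take off about 18 kcal/mol. Within the class, over 326 counted steps, the correction has its median at -16.3 kcal/mol; -17.0 kcal/mol to -15.7 kcal/mol holds four of five; the step told here stands inside that range. Knowing the class sharpens the estimate: take 16.3 kcal/mol off the electronic reaction energy of a further step to reach the one in free energy, margin 0.7 kcal/mol, as far as that range reaches from the median; the margins told here describe the correction's spread, not the reaction energy's accuracy. On this step, by the count of molecules alone, 16.1 kcal/mol less 15.1 kcal/mol gives 1.0 kcal/mol, 0.9 kcal/mol from the computed 0.1 kcal/mol: inside the count's margin of 2.0 kcal/mol. The class's rule on this step: 16.1 kcal/mol less 16.3 kcal/mol gives -0.2 kcal/mol, 0.3 kcal/mol from the computed 0.1 kcal/mol, inside the class's margin of 0.7 kcal/mol; the nearer estimate is the class's. The def2-SVP basis is too small for the bonds of oxidised sulfur. With the geometries unchanged, a better level, ωB97M-V/def2-TZVP, gives this step an electronic reaction energy of +9.6 kcal/mol. In free energy that makes -6.4 kcal/mol, which is downhill, not uphill.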